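Consider what the drawing settles: `c1cc2c(cc1)[nH]cc2C(=O)N(c1[c:9]n(-c2ccc(cc2)C)nc1)C[CH:8]=[CH2:6]>>c1(C)ccc(-n2[c:9]3c(N(C[C@H:8]3[CH2:6])C(c3c4ccccc4[nH]c3)=O)cn2)cc1`. C9 is a radical carbon of the pyrazole ring, bonded to the ring nitrogen that bears the methylphenyl group and to the ring carbon that bears the amide nitrogen. That amide nitrogen carries the indole carbonyl group and the allyl group, in which C8 is the inner alkene carbon and C6 the terminal methylene. C8-C9 forms, and C6-C8 drops to a single bond, which leaves the radical on C6. The step is a closure of a five-membered ring by an aryl radical onto an allyl group.

What could be said from the structures alone? The forecaster reasoned that a radical of this type should be very reactive and that a strong carbon-carbon sigma bond would form at the expense of the alkene pi bond. Two features were expected to raise the barrier. The forecaster expected the outward splay of bonds on a five-membered ring to hinder the tether's reach to C9. The amide should have to hold the allyl group close to the radical centre, and the chain would have to twist the alkene into position. The forecaster pictured an early transition state, so the forming C8-C9 bond should be long, though the tether should limit its length.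

How far apart do C8 and C9 stand at the transition state, and what has become of the alkene? The computed structure has C8-C9 measuring 2.24 Å at the saddle, with a C6-C8 length of 1.35 Å in the transition state. The guess of 2.28 Å for C8-C9 was 0.04 Å too long. The reactant has a C6-C8 distance of 1.33 Å at the path's reactant end. The product has C8-C9 measuring 1.50 Å in the path's last minimum and a C6-C8 distance of 1.48 Å at the path's product end.

How high is the climb? The scale is gas-phase electronic energy, from the path's first minimum. OrbMol v2 (a neural network potential) produced structures and energies. The step has a barrier that comes to 2.8 kcal/mol. The blind guess of 8.0 kcal/mol for the barrier was 5.2 kcal/mol too high. And what of the energy balance? Last comes a -30.9 kcal/mol reaction energy between the path's two minima. The path began from one initial conformer. The potential imitates ωB97M-V in def2-TZVPD.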